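Let us put the two partners on the board and simply look at them: `O=S(=O)(c1ccccc1)[N:9]=[N+:3]=[N-:2]` and `C[C:6]([N+](=O)[O-])=[CH2:1]`. Start with the azide. N9 carries the phenylsulfonyl group, N3 sits in the middle of the chain with a positive formal charge, and N2 stands at the end, with a negative formal charge and no substituent at all. Now the alkene. C6 carries two groups, a nitro group and a methyl group, and C1 is a bare methylene end. The two ends of the azide differ, and so do the two ends of the double bond, so there are two ways of joining them.

We can draw both. On the substituted carbon at terminal nitrogen path, N9-C1 and N2-C6 form: `O=S(=O)(c1ccccc1)[N:9]=[N+:3]=[N-:2].C[C:6]([N+](=O)[O-])=[CH2:1]>>C[C@:6]1([N+](=O)[O-])[N:2]=[N:3][N:9](S(=O)(=O)c2ccccc2)[CH2:1]1`. That gives `C[C@@:6]1([N+](=O)[O-])[CH2:1][N:9](S(=O)(=O)c2ccccc2)[N:3]=[N:2]1`, where the sulfonyl-bearing nitrogen is joined to the methylene carbon. On the substituted carbon at substituted nitrogen path, N9-C6 and N2-C1 form: `O=S(=O)(c1ccccc1)[N:9]=[N+:3]=[N-:2].C[C:6]([N+](=O)[O-])=[CH2:1]>>C[C@:6]1([N+](=O)[O-])[N:9](S(=O)(=O)c2ccccc2)[N:3]=[N:2][CH2:1]1`. That gives `C[C@@:6]1([N+](=O)[O-])[CH2:1][N:2]=[N:3][N:9]1S(=O)(=O)c1ccccc1`, where the sulfonyl-bearing nitrogen is joined to the carbon with the nitro and methyl groups. Each product is a five-membered ring as drawn. Either way two bonds form in the same step, C1-C6 drops to a single bond, and N9-N3 drops to a single bond.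

What would one expect from these drawings? The forecaster reasoned that the nitro group would drain density from the double bond and leave C1 as the electrophilic site. It thought that C6 would be the less electrophilic carbon. It reasoned that the sulfonyl group would drain density from N9, and so mistook N2 for the nucleophilic end, which in an azide is the substituted nitrogen, here N9. From that mistaken premise, the forecaster reasoned that a bond from N2 to C1 would suit the polarity of both partners. It thought that the other pairing would set N2 on the less electrophilic carbon. The forecaster expected that the substituted carbon at substituted nitrogen path would have the lower barrier. It expected a definite gap between the two barriers in that direction.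

Energies are given in electronic energy at ωB97M-V/def2-TZVP//B3LYP-D3(BJ)/def2-SVP in the gas phase, unless something else is named, and a barrier is counted from the separated molecules. The blind forecast that the substituted carbon at substituted nitrogen path would have the lower barrier does not hold: the barrier in electronic energy above the separated molecules at ωB97M-V/def2-TZVP//B3LYP-D3(BJ)/def2-SVP in the gas phase on the substituted carbon at terminal nitrogen path, 17.2 kcal/mol, is lower than that on the substituted carbon at substituted nitrogen path, 18.6 kcal/mol. On the size of the gap, the blind forecast of 4.0 kcal/mol for the gap by which the substituted carbon at substituted nitrogen path would lie below the other, both barriers taken in electronic energy above the separated molecules at ωB97M-V/def2-TZVP//B3LYP-D3(BJ)/def2-SVP in the gas phase, came out 5.4 kcal/mol too large.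

Now we can walk along each path to its saddle point, where the reacting atoms form a ring of five atoms. We need one convention for following the bonds: the bond orders are of Wiberg's kind, in the IAO basis, at B3LYP-D3(BJ)/def2-SVP. We begin with the methylene carbon meeting the sulfonyl-bearing nitrogen. N9-C1 at the transition state of the substituted carbon at terminal nitrogen path, 2.04 Å, is shorter than N2-C6, 2.22 Å. N9-C1 has covered 41% of the way to its product bond order at the transition state of the substituted carbon at terminal nitrogen path, and N2-C6 has covered 31% of the way to its product bond order. Then we take the other pairing and ask the same two questions. N2-C1 at the transition state of the substituted carbon at substituted nitrogen path, 2.03 Å, is shorter than N9-C6, 2.14 Å. N2-C1 has covered 43% of the way to its product bond order at the transition state of the substituted carbon at substituted nitrogen path, and N9-C6 has covered 30% of the way to its product bond order. Where do the two saddle points sit along their paths? The transition state is early in both paths.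

Let us set the two barriers side by side once more. The barrier in electronic energy above the separated molecules at ωB97M-V/def2-TZVP//B3LYP-D3(BJ)/def2-SVP in the gas phase of the substituted carbon at terminal nitrogen path lies 1.4 kcal/mol below that of the substituted carbon at substituted nitrogen path. At ωB97M-V/def2-TZVP, the substituted carbon at terminal nitrogen path is favoured over the substituted carbon at substituted nitrogen path, of the paths computed. The levels tried do not all name the same path. Beside this verdict we now write the barriers at the level of the geometries. The barrier in electronic energy above the separated molecules at B3LYP-D3(BJ)/def2-SVP in the gas phase on the substituted carbon at substituted nitrogen path, 10.2 kcal/mol, and that on the substituted carbon at terminal nitrogen path, 10.7 kcal/mol, are about the same. The last thing on the board is the pair of products. The reaction energy in electronic energy between the separate, relaxed molecules of the two sides at ωB97M-V/def2-TZVP//B3LYP-D3(BJ)/def2-SVP in the gas phase on the substituted carbon at substituted nitrogen path, -29.4 kcal/mol, is lower than that on the substituted carbon at terminal nitrogen path, -28.3 kcal/mol.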